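The bonds to make and break, read off `COC(=O)[C:8]1=[C:5](C=O)[C@@H:2]2O[C@H:6]1[CH:3]=[CH:7]2>>COC(=O)[C:8]#[C:5]C=O.o1[cH:2][cH:7][cH:3][cH:6]1`: C2-C5 and C6-C8 break, and the new bonding sits on C8-C5, C2-C7 and C3-C6. As drawn, from left to right, this step is a retro-Diels-Alder loss of an alkyne from a 7-oxanorbornadiene to a furan.

The reactant `COC(=O)[C:8]1=[C:5](C=O)[C@H:2]2[CH:7]=[CH:3][C@@H:6]1O2` is a single bicyclic molecule. Its six-membered carbon ring runs C2, C5, C8, C6, C3, C7, and one oxygen bridges C2 and C6. That bridge divides the skeleton into two five-membered rings, each holding the oxygen: one passes through C5 and C8, the other through C7 and C3. The molecule has two carbon-carbon double bonds as drawn, C8-C5 and C7-C3, and they differ in what they carry. C8 bears the methyl ester group and C5 bears the formyl group, while C3 and C7 bear one hydrogen each. The bridgeheads C2 and C6 each bear one hydrogen and the oxygen, and both are stereocentres as drawn. Each bond that breaks joins a bridgehead to a carbon of the substituted double bond: C2-C5 on the formyl side, C6-C8 on the ester side.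

The two-carbon piece leaves as the alkyne `COC(=O)[C:8]#[C:5]C=O`: C8-C5 rises to a triple bond, with the ester group on C8 and the formyl group on C5. The ring that holds the oxygen, C7 and C3 stays behind as the furan `[cH:3]1[cH:7][cH:2]o[cH:6]1`. With its double bonds placed, C2-C7 and C3-C6 rise to double bonds and C7-C3 drops to a single bond. The stereocentres at C2 and C6 are gone.

The geometries come from B3LYP-D3(BJ)/def2-SVP; the barriers, electronic energies in the gas phase, count from the reactant at its lowest located minimum. From B3LYP/def2-SVP to B3LYP-D3(BJ)/def2-SVP this step's barrier goes from 33.4 kcal/mol to 33.8 kcal/mol: by +0.4 kcal/mol. Eight of ten of the 153 steps of its class computed alike show a move between -0.5 kcal/mol and +0.7 kcal/mol, with a median of -0.1 kcal/mol: this step lies inside that span. The class's median move, -0.1 kcal/mol, is small: what counts on a next step of this class computed alike is the allowance: the barrier at B3LYP/def2-SVP with the median added came within 0.8 kcal/mol of the barrier at B3LYP-D3(BJ)/def2-SVP in eight of ten or more of these steps. Tried on this step: 33.3 kcal/mol expected, 33.8 kcal/mol found at B3LYP-D3(BJ)/def2-SVP: off by 0.5 kcal/mol, inside the allowance. This step's barrier is better taken from ωB97M-V/def2-TZVP, which on the same geometries gives 41.3 kcal/mol.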